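`[Au+:5]<-1(<-[C:1](c2cc(Cl)cc(C3CCN([N:2]=3)C(CCC)=O)c2[NH2:6])#[C:3]1C)<-[C:4]1N(c2c(C)cccc2C)C=CN1c1c(C)cccc1C`

Your organic partner is an aniline with N6 as its amine nitrogen. Its ring carries a chloro group, a pyrazoline ring holding N2 with a butanoyl group on the neighbouring nitrogen, and a methyl-tipped alkyne whose carbons C1 and C3 are both bound to the gold cation Au5. Here is the step, from start to end: `[Au+:5]<-1(<-[C:1](c2cc(Cl)cc(C3CCN([N:2]=3)C(CCC)=O)c2[NH2:6])#[C:3]1C)<-[C:4]1N(c2c(C)cccc2C)C=CN1c1c(C)cccc1C>>[Au:5]([C:1]1=[C:3]([NH2+:6]c2c(cc(Cl)cc12)C1CCN(C(CCC)=O)[N:2]=1)C)<-[C:4]1N(C=CN1c1c(cccc1C)C)c1c(cccc1C)C`. What happens here is the closure of a five-membered ring by a neighbouring heteroatom on a gold-bound alkyne. Which atoms change partners? As drawn, C3-N6 forms while Au5-C3 breaks. At the end, N6 and C3 share a new ring fused to the aromatic ring, C1 carries the gold, and H6 stays on N6. The origin of both energies and geometries is OrbMol v2, a neural network potential. What else sits on the metal? The ligands on Au5 at the start include a dixylyl imidazolylidene carbene. The system bears a single positive charge overall, with no counterion.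

The forecaster saw the structures, the type of step, the method and a remark on the start, but no number. The forecaster pictured the strongly donating carbene keeping the gold cation soft while tempering the alkyne's electrophilicity a little, with its xylyl walls sitting clear of the reacting site. It reasoned that N6 had to reach C3 by bending the alkyne and twisting the amine until its lone pair left conjugation with the ring, while gold slipped toward C1. The chloro group weakened the nucleophile slightly, it judged, and the methyl on C3 hindered a little yet helped carry positive charge, which led it to a moderate barrier. For the end it set a strong gold-carbon sigma bond against an acidic ammonium centre that had lost its aniline conjugation, with no base present to take the proton. The hydrogen bond from that ammonium to N2 promised real stabilisation, and it settled on a step only slightly downhill. A strained closure of that kind, it reasoned, had a moderately late saddle, with gold already largely onto C1.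

Now turn to the calculation. OrbMol v2 approximates ωB97M-V/def2-TZVPD, and a small network trained at this level on similar steps corrected its electronic energies. Keep one thing in view: the electronic energies hold no zero-point energy. The zero is the starting form, with gas-phase electronic energy, where nothing else is named. How tall is the climb? The step carries a 13.9 kcal/mol barrier in electronic energy. The barrier is that of a single starting conformer. The guess of 14.0 kcal/mol for the barrier in electronic energy ended up 0.1 kcal/mol too high. Where does the step end? The end lies 10.9 kcal/mol below the start in electronic energy. The guess of -2.0 kcal/mol for end minus start in electronic energy proved 8.9 kcal/mol too high. You also have an activation barrier of 24.8 kcal/mol in electronic energy for the way back. The other figure to carry away is 15.6 kcal/mol as the free energy of activation at 298 K and one atmosphere (Grimme's treatment of low modes). The thermal terms were taken from the potential without the correction. In free energy at 298 K, the end minus the start is -6.2 kcal/mol.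

Where does the saddle sit along the new link? C3-N6 is 2.27 Å in the transition structure and 1.51 Å in the product form. On C3-N6 at the saddle the forecaster said 2.00 Å, which is 0.27 Å too short. And the gold? At the saddle point Au5-C3 measures 2.71 Å; it is 2.24 Å in the reactant form and 3.07 Å in the product form. The guess for Au5-C3 at the saddle, 2.65 Å, turned out 0.06 Å too short. Au5-C1 reads 2.08 Å at the saddle point, against 2.24 Å in the reactant form and 2.04 Å in the product form. What happens to the alkyne itself? C1-C3 goes from 1.23 Å in the reactant form to 1.26 Å at the transition state and to 1.34 Å in the product form. The angle Au5-C1-C3 is 74° in the reactant form, 106° in the transition state and 129° in the product form. What of the carbene? Au5-C4 is 2.03 Å in the reactant form, 2.03 Å in the transition state and 2.04 Å in the product form. At the saddle point the angle C4-Au5-C1 is 175°, in the product form 176°. Finally, what becomes of the contact between H6 and N2? H6···N2 moves from 1.9 Å in the reactant form to 2.0 Å at the saddle and to 2.5 Å in the product form. The earlier and later steps of the cycle were left out.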